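`C/[CH:2]=[CH:9]/[CH:7]=[CH2:5].C[N:3]=[O:6]`

The ring in which the bonds change has six atoms: C2, C9, C7 and C5 of one molecule, N3 and O6 of the other. The four carbons belong to the diene `C/[CH:2]=[CH:9]/[CH:7]=[CH2:5]`, an open chain of five carbons in all. C5 is its methylene end, with two hydrogens on it. C2 stands at the other end of the diene unit and carries one hydrogen and the methyl group, the fifth carbon of the chain. C9 and C7, the inner carbons, carry one hydrogen each and no substituent. As drawn, the methyl group and C7 lie on opposite sides of the double bond at C2. The other molecule is nitrosomethane, `C[N:3]=[O:6]`, with three non-hydrogen atoms: N3 carries a methyl group, and O6 is bound to N3 alone.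

Written with its labels, the whole change is `C/[CH:2]=[CH:9]/[CH:7]=[CH2:5].C[N:3]=[O:6]>>C[C@H:2]1[CH:9]=[CH:7][CH2:5][N:3](C)[O:6]1`. In this step C5-N3 forms and C2-O6 forms, so the methylene end of the diene goes to nitrogen and the methyl-bearing end goes to oxygen. N3-O6 drops to a single bond, C5-C7 drops to a single bond, C9-C2 drops to a single bond, and C7-C9 rises to a double bond. The path taken for this step is the endo approach.

The product is `C[C@H:2]1[CH:9]=[CH:7][CH2:5][N:3](C)[O:6]1`, a six-membered ring with oxygen and nitrogen side by side. Its ring runs from O6 to N3, C5, C7, C9 and C2, and back to O6. The methyl group of the nitroso partner stays on N3, now a ring nitrogen bound to two carbons and to oxygen. C5 is a ring methylene between N3 and C7. The one alkene of the ring lies at the two inner carbons. The chain's methyl group stays on C2, which now bears hydrogen, methyl, O6 and C9; it is a stereocentre, drawn in one configuration. The two methyl groups thus end up on N3 and C2, with O6 between them in the ring.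

34 reactions that we have computed ourselves make up a card of this reaction's class: each, as drawn, a hetero-Diels-Alder reaction of a diene with a heterodienophile, each with a path that joins its two ends; all of them are computed here along the path that takes the endo approach, form pairings other than those of a cyclopentadiene, a furan, butadiene, a 1-substituted open-chain diene or a 2-substituted open-chain diene with an aliphatic aldehyde, and have 7 to 9 non-hydrogen atoms in all. Energies are electronic energies at ωB97M-V/def2-TZVP//B3LYP-D3(BJ)/def2-SVP in the gas phase; a barrier counts from the separated molecules. On the card the middle eight tenths of the barriers run from 11.8 kcal/mol to 19.4 kcal/mol, around a median of 13.6 kcal/mol. Tried on its own members, each left out in turn, the median of the others misses the calculated barrier by 2.8 kcal/mol on the mean; 59% of these estimates lie within two kcal/mol. For this reaction the estimate, the median of the other members, is 13.6 kcal/mol. The barrier from the calculation itself is 13.0 kcal/mol. Among the card's barriers this one lies inside the span that holds eight of ten. The estimate came out 0.6 kcal/mol too high, a miss smaller than the card's mean error of 2.8 kcal/mol. At the saddle point, for C5-N3 the card's middle eight tenths run from 1.66 Å to 1.97 Å, the card's estimate is 1.93 Å, the calculated length 1.94 Å; for C2-O6 the card's middle eight tenths run from 2.06 Å to 2.64 Å, the card's estimate is 2.57 Å, the calculated length 2.54 Å. As judged by how far its bonds have changed, the saddle point is early.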